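Notes to self, reading the drawing carefully. The step as labelled: `[BH3-:7][NH3+:4].N#Cc1ccc(C[CH:1]=[O:5])cc1>>[BH2:7][NH2:4].N#Cc1ccc(C[CH2:1][OH:5])cc1`.

On the left, B7 is bonded to N4 and carries three hydrogens, one of them H7. N4 also carries three hydrogens, one of them H4. As drawn, B7 has a formal minus charge and N4 a formal plus charge. In the other molecule, C1 is the carbonyl carbon: it is double-bonded to O5, carries one hydrogen of its own, and is joined to a methylene group. That methylene group leads to a benzene ring, and the ring has a cyano group at the opposite position. The methylene group, the ring and the cyano group carry no labels, and the drawing keeps them the same on both sides.

The step drawn here, read from left to right, is a transfer of two hydrogens from an amine borane to a carbonyl group.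

Now what has to change. H7 leaves B7 and ends on C1, while H4 leaves N4 and ends on O5. So two bonds form, H7-C1 and H4-O5, and two break, B7-H7 and H4-N4. C1-O5 drops to a single bond. Both moving hydrogens start on neighbouring atoms of one molecule, and both end on neighbouring atoms of the other. On the right, B7 and N4 are still joined, each with two hydrogens and neither with a formal charge. The other product is an alcohol, with the former H4 on O5 and with the former H7 on C1 beside the hydrogen that C1 already had.

What stays open? Where on the path does the transition state lie, and how high is it? And do H4-O5 and H4-N4, the two bonds at the hydrogen passing from nitrogen to oxygen, change together or one after the other?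

Conventions for these notes: energies are given in electronic energy at B3LYP-D3(BJ)/def2-SVP in the gas phase, unless something else is named, and a barrier is counted from the complex of the two partners. Also, charges are IAO charges and bond orders are Wiberg bond orders in the IAO basis.

Begin with the four bonds around H4 and H7, reading each hydrogen with the atom it leaves and the atom it reaches. Here, at 4% of the stretch of the path in which the bonds change the electronic energy at B3LYP-D3(BJ)/def2-SVP in the gas phase is 2.8 kcal/mol above the complex of the two partners, with H4-O5 at 1.75 Å (bond order 0.08), H7-C1 at 1.99 Å (0.07), H4-N4 at 1.04 Å (0.82), B7-H7 at 1.23 Å (0.88).

Next, the top of the climb. The transition state comes at 44% of the stretch of the path in which the bonds change, and judged by how far the bond changes have come, the transition state is early. The calculation gives an 8.3 kcal/mol barrier in electronic energy above the complex of the two partners at B3LYP-D3(BJ)/def2-SVP in the gas phase. Beside it stands a 12.6 kcal/mol barrier in electronic energy above the complex of the two partners at ωB97M-V/def2-TZVP//B3LYP-D3(BJ)/def2-SVP in the gas phase.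

Back to the hydrogen passing from nitrogen to oxygen. Along the path H4-O5 and H4-N4 change together. Its two bonds can also be read one at a time: H4-O5 is half changed at 51% of the stretch of the path in which the bonds change, and H4-N4 is half changed at 52% of that stretch.

Past the top, keep reading the same four bonds, and the energy with them. Next, at 76% of the stretch of the path in which the bonds change the electronic energy at B3LYP-D3(BJ)/def2-SVP in the gas phase is 8.2 kcal/mol below the complex of the two partners, with H4-O5 at 0.99 Å (bond order 0.74), H7-C1 at 1.12 Å (0.82), H4-N4 at 1.67 Å (0.14), B7-H7 at 1.72 Å (0.12).

The point at 76% of that stretch is not the path's end: its energy stands 10.6 kcal/mol above the minimum at the product end of the path. The step has a -18.8 kcal/mol reaction energy in electronic energy between the minima at the two ends of the path at B3LYP-D3(BJ)/def2-SVP in the gas phase.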